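`N#C[C@H:8]1C[NH:9]1`

Two bonds change in this step: C8-H8 breaks and N9-H8 forms. Nothing else in the connectivity is touched.

What does the starting molecule look like? The reactant `N#C[C@H:8]1C[NH:9]1` is a three-membered ring made of C8, a methylene carbon and N9. C8 carries a cyano group and the hydrogen H8; N9 carries one hydrogen of its own. C8 and N9 are direct neighbours in that ring, so H8 travels from one ring atom to the adjacent one.

What stands at the other end? In the product `N#C[C-:8]1C[NH2+:9]1` the ring is still closed and the cyano group is still on C8. N9 now holds two hydrogens and is drawn with a positive formal charge, while C8 has no hydrogen and is drawn with a negative formal charge. A neutral molecule has turned into one with two opposite formal charges on adjacent ring atoms.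

How high does the saddle point of this hydrogen shift lie, and how does the product minimum compare in energy with the reactant minimum? A convention is needed here: barriers are counted from the minimum at the reactant end of the path; unless something else is named they are given in electronic energy, in the gas phase, at B3LYP-D3(BJ)/def2-SVP. All structures, the saddle point and both minima, were optimised at that level, and every other level named below is a single point on them.

What does the geometry's own level give? For the hydrogen shift the calculation finds a barrier in electronic energy above the minimum at the reactant end of the path at B3LYP-D3(BJ)/def2-SVP in the gas phase that comes to 61.7 kcal/mol. The two ends of the path are separated by a reaction energy in electronic energy between the minima at the two ends of the path at B3LYP-D3(BJ)/def2-SVP in the gas phase that comes to 41.1 kcal/mol.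

What happens to the barrier if the dispersion correction is left off and the basis set is kept? The single points yield a barrier in electronic energy above the minimum at the reactant end of the path at B3LYP/def2-SVP//B3LYP-D3(BJ)/def2-SVP in the gas phase that comes to 61.8 kcal/mol. As for the shift, set against B3LYP-D3(BJ)/def2-SVP, B3LYP/def2-SVP//B3LYP-D3(BJ)/def2-SVP moves the barrier, counted from the minimum at the reactant end of the path, by 0.1 kcal/mol, which counts as about the same, both in electronic energy in the gas phase. The product minimum then comes with a reaction energy in electronic energy between the minima at the two ends of the path at B3LYP/def2-SVP//B3LYP-D3(BJ)/def2-SVP in the gas phase that comes to 41.4 kcal/mol.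

What does the next level say, with another functional and another basis set? Here the step has a barrier in electronic energy above the minimum at the reactant end of the path at M06-2X/def2-TZVP//B3LYP-D3(BJ)/def2-SVP in the gas phase that comes to 64.5 kcal/mol. In the comparison, set against B3LYP-D3(BJ)/def2-SVP, M06-2X/def2-TZVP//B3LYP-D3(BJ)/def2-SVP raises the barrier, counted from the minimum at the reactant end of the path, by 2.7 kcal/mol, both in electronic energy in the gas phase. For the two minima the result is a reaction energy in electronic energy between the minima at the two ends of the path at M06-2X/def2-TZVP//B3LYP-D3(BJ)/def2-SVP in the gas phase that comes to 42.0 kcal/mol.

And the last level, which shares that second basis set? The energy between the two minima is computed as a reaction energy in electronic energy between the minima at the two ends of the path at ωB97M-V/def2-TZVP//B3LYP-D3(BJ)/def2-SVP in the gas phase that comes to 41.4 kcal/mol. The hydrogen shift itself shows a barrier in electronic energy above the minimum at the reactant end of the path at ωB97M-V/def2-TZVP//B3LYP-D3(BJ)/def2-SVP in the gas phase that comes to 62.7 kcal/mol. For the shift, set against B3LYP-D3(BJ)/def2-SVP, ωB97M-V/def2-TZVP//B3LYP-D3(BJ)/def2-SVP moves the barrier, counted from the minimum at the reactant end of the path, by 1.0 kcal/mol, which counts as about the same, both in electronic energy in the gas phase.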